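`C1CC1[N+:5](=[CH2:8])[O-:2].N#C[C:6](C#N)=[CH2:3]`

Start with the bonds to be made and broken, C8-C3, O2-C6, C8-N5 and C3-C6, on the labelled atoms of `C1CC1[N+:5](=[CH2:8])[O-:2].N#C[C:6](C#N)=[CH2:3]>>N#C[C:6]1(C#N)[O:2][N:5](C2CC2)[CH2:8][CH2:3]1`. The step drawn here, read from left to right, is a 1,3-dipolar cycloaddition of a nitrone to an alkene. The nitrone `[CH2:8]=[N+:5]([O-:2])C1CC1` is a chain of three atoms: C8, N5 and O2. C8 is a methylene end, joined to N5 by a double bond. N5 carries a formal plus charge and a cyclopropyl group, a three-membered carbon ring that stays untouched in this step. O2 sits on N5 with a formal minus charge. The alkene `[CH2:3]=[C:6](C#N)C#N` has two carbons that matter. C3 is its methylene end, and C6 is joined to C3 by a double bond and carries two cyano groups and no hydrogen. Now pair up the ends. The carbon end of the nitrone, C8, meets the methylene end of the alkene, and C8-C3 is a new bond. The oxygen end, O2, meets the carbon with the cyano groups, and O2-C6 is a new bond. N5 takes on no new partner. The C8-N5 double bond drops to a single bond, and the C3-C6 double bond drops to a single bond. Nothing breaks outright, and no atom leaves either molecule. At the saddle point the reacting atoms C8, C3, C6, O2 and N5 form a ring of five atoms. The product `N#C[C:6]1(C#N)[CH2:3][CH2:8][N:5](C2CC2)[O:2]1` has a new five-membered ring of one nitrogen, one oxygen and three carbons, with the formal charges gone: C6 now bears O2 and both cyano groups, and C8 and C3 are neighbouring methylene groups. On geometries from B3LYP-D3(BJ)/def2-SVP throughout: electronic energies in the gas phase, with barriers from the complex of the two partners. Counted from the separated molecules this step's barrier at B3LYP-D3(BJ)/def2-SVP is negative, -3.5 kcal/mol: the two first bind to a complex 9.3 kcal/mol below them, and the saddle point still lies below where they started; so the barriers here count from that complex. The depth of the complex is no sharp number here: in a double-zeta basis close partners borrow each other's basis functions, and that lowers both the complex and the transition state by a few kcal/mol against the separated molecules. The barrier of this step: 5.8 kcal/mol at B3LYP-D3(BJ)/def2-SVP; 7.6 kcal/mol at B3LYP-D3(BJ)/def2-TZVP; the move, +1.8 kcal/mol. The class's own record, 386 steps computed alike: a median move of +2.5 kcal/mol, eight of ten from +1.7 kcal/mol to +3.1 kcal/mol: this step lies inside that span. Add the class's median to a barrier at B3LYP-D3(BJ)/def2-SVP: in eight of ten or more of these steps the sum lay within 0.8 kcal/mol of the barrier at B3LYP-D3(BJ)/def2-TZVP; on a next step of the class allow for as much. On this step itself 5.8 kcal/mol with the median added gives 8.3 kcal/mol, 0.7 kcal/mol from the 7.6 kcal/mol at B3LYP-D3(BJ)/def2-TZVP: within that allowance; with nothing added the two barriers lie 1.8 kcal/mol apart; this step is one of the 386 steps counted.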